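Let us begin with what stands on the board: `C1CC1[N+:7](=[CH2:4])[O-:5].C[C:3](C)=[CH:8]CC#N>>C[C:3]1(C)[O:5][N:7](C2CC2)[CH2:4][C@H:8]1CC#N`. On the left, N7 carries a cyclopropyl group and a formal positive charge, and it is double-bonded to the methylene carbon C4. O5 is bonded to N7 and carries the formal negative charge. On the right, the alkene joins C3, which bears two methyl groups, to C8, which bears one hydrogen and a cyanomethyl group.

As drawn, from left to right, this step is a 1,3-dipolar cycloaddition of a nitrone to an alkene. Which atoms pair up? The drawing tells us: C4-C8 forms and O5-C3 forms, so the methylene end goes to the carbon with the cyanomethyl group and the oxygen goes to the carbon with the two methyl groups. C4-N7 drops to a single bond, C8-C3 drops to a single bond, and the product has a five-membered ring.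

The transition state on this path is exo, and its reacting atoms form a ring of five atoms. We optimise the saddle point and the minima on both sides at B3LYP-D3(BJ)/def2-SVP, and every other level is a single point on those geometries. So we have three questions for the board. How high is the barrier at the geometry's own level? What do the other levels give? How far does each one stand from the geometry's own number?

Unless the sentence names something else, read every energy as electronic energy at B3LYP-D3(BJ)/def2-SVP in the gas phase and every barrier as measured from the separated molecules. Our starting entry is a 9.5 kcal/mol barrier at B3LYP-D3(BJ)/def2-SVP in the gas phase, in electronic energy, above the separated molecules. Beneath it we write a 19.9 kcal/mol barrier at B3LYP/def2-SVP//B3LYP-D3(BJ)/def2-SVP in the gas phase, in electronic energy, above the separated molecules. The next line carries a 12.7 kcal/mol barrier at PBE0-D3(BJ)/def2-TZVP//B3LYP-D3(BJ)/def2-SVP in the gas phase, in electronic energy, above the separated molecules. Then we come to one functional with two basis sets, starting with an 11.6 kcal/mol barrier at ωB97X-D/def2-SVP//B3LYP-D3(BJ)/def2-SVP in the gas phase, in electronic energy, above the separated molecules. Closing the column is a 13.8 kcal/mol barrier at ωB97X-D/6-311+G(d,p)//B3LYP-D3(BJ)/def2-SVP in the gas phase, in electronic energy, above the separated molecules.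

Now we turn to the two ends of the path. For the geometry's own level we note a reaction energy of -32.6 kcal/mol at B3LYP-D3(BJ)/def2-SVP in the gas phase, in electronic energy, between the separate, relaxed molecules of the two sides. Next to it goes a reaction energy of -24.9 kcal/mol at B3LYP/def2-SVP//B3LYP-D3(BJ)/def2-SVP in the gas phase, in electronic energy, between the separate, relaxed molecules of the two sides. The following entry is a reaction energy of -34.7 kcal/mol at PBE0-D3(BJ)/def2-TZVP//B3LYP-D3(BJ)/def2-SVP in the gas phase, in electronic energy, between the separate, relaxed molecules of the two sides. The same two basis sets then give a reaction energy of -39.7 kcal/mol at ωB97X-D/def2-SVP//B3LYP-D3(BJ)/def2-SVP in the gas phase, in electronic energy, between the separate, relaxed molecules of the two sides, and finally we have a reaction energy of -36.0 kcal/mol at ωB97X-D/6-311+G(d,p)//B3LYP-D3(BJ)/def2-SVP in the gas phase, in electronic energy, between the separate, relaxed molecules of the two sides.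

Back to the barrier, and to the distance of each level from the geometry's own, in the same order as before. For our opening line, going from B3LYP-D3(BJ)/def2-SVP to B3LYP/def2-SVP//B3LYP-D3(BJ)/def2-SVP, in electronic energy in the gas phase, raises the barrier, counted from the separated molecules, by 10.4 kcal/mol. On the next line, going from B3LYP-D3(BJ)/def2-SVP to PBE0-D3(BJ)/def2-TZVP//B3LYP-D3(BJ)/def2-SVP, in electronic energy in the gas phase, raises the barrier, counted from the separated molecules, by 3.2 kcal/mol. Moving on to the pair of basis sets, going from B3LYP-D3(BJ)/def2-SVP to ωB97X-D/def2-SVP//B3LYP-D3(BJ)/def2-SVP, in electronic energy in the gas phase, raises the barrier, counted from the separated molecules, by 2.1 kcal/mol. On the final line, going from B3LYP-D3(BJ)/def2-SVP to ωB97X-D/6-311+G(d,p)//B3LYP-D3(BJ)/def2-SVP, in electronic energy in the gas phase, raises the barrier, counted from the separated molecules, by 4.3 kcal/mol.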